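Start with what sits on the reacting atoms. In `O=[C:2]=[C:7](F)F` the central carbon C2 carries the oxygen, and its neighbour C7 carries two fluorines. In `FC(F)(F)O[C:3]#[C:1]C(F)(F)F` the triple bond runs between C3, which holds the trifluoromethoxy group, and C1, which holds the trifluoromethyl group. The drawn product is `O=[C:2]1[C:7](F)(F)[C:3](OC(F)(F)F)=[C:1]1C(F)(F)F`. Two bonds form: C7-C3 and C2-C1. C7-C2 drops to a single bond, the C1-C3 triple bond drops to a double bond, and C2 keeps its oxygen. The product carries a four-membered ring, with both fluorines still together on one ring carbon.

As drawn, from left to right, this step is a [2+2] cycloaddition of a ketene with an alkyne to a cyclobutenone.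

Which number does a chemist quote as the barrier of this step? How high is the climb from the separated molecules to the saddle point, and how does that figure move from one kind of energy to the next? What happens to it when the structures stay fixed and the method changes?

Here the level is ωB97M-V/def2-TZVP//B3LYP-D3(BJ)/def2-SVP in the gas phase, energies are told in electronic energy and a barrier is measured from the separated molecules, save where something else is named. The climb to the saddle point comes out as a 10.9 kcal/mol barrier above the separated molecules, in electronic energy at ωB97M-V/def2-TZVP//B3LYP-D3(BJ)/def2-SVP in the gas phase.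

Now go through the kinds of energy one at a time. With zero-point energy counted in, the step has an 11.1 kcal/mol barrier above the separated molecules, in electronic energy with zero-point energy at ωB97M-V/def2-TZVP//B3LYP-D3(BJ)/def2-SVP in the gas phase.

The enthalpy of activation is the heat that must go in, at constant pressure, to bring the separated molecules to the saddle point. Here the step shows a 10.9 kcal/mol barrier above the separated molecules, in enthalpy at ωB97M-V/def2-TZVP//B3LYP-D3(BJ)/def2-SVP in the gas phase.

Free energy is next, and the step carries a 23.1 kcal/mol barrier above the separated molecules, in free energy (harmonic, 1 atm) at ωB97M-V/def2-TZVP//B3LYP-D3(BJ)/def2-SVP in the gas phase. The barrier, counted from the separated molecules, rises by 12.2 kcal/mol when free energy (harmonic, 1 atm) takes the place of electronic energy at B3LYP-D3(BJ)/def2-SVP in the gas phase. Treating the low modes after Grimme gives a 24.4 kcal/mol barrier above the separated molecules, in free energy (low modes after Grimme, 1 atm) at ωB97M-V/def2-TZVP//B3LYP-D3(BJ)/def2-SVP in the gas phase.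

The standard state is the last choice among the kinds of energy. The harmonic treatment then gives a 21.2 kcal/mol barrier above the separated molecules, in free energy (harmonic, 1 M) at ωB97M-V/def2-TZVP//B3LYP-D3(BJ)/def2-SVP in the gas phase. With the Grimme treatment of the low modes, the step has a 22.5 kcal/mol barrier above the separated molecules, in free energy (low modes after Grimme, 1 M) at ωB97M-V/def2-TZVP//B3LYP-D3(BJ)/def2-SVP in the gas phase.

Now hold the geometries still and swap the method. Keeping the structures of the saddle point and of the minima on both sides as B3LYP-D3(BJ)/def2-SVP gave them, the barrier in electronic energy above the separated molecules in the gas phase is 5.3 kcal/mol at B3LYP-D3(BJ)/def2-SVP, 10.2 kcal/mol at M06-2X/6-311+G(d,p), 4.2 kcal/mol at PBE0-D3(BJ)/def2-SVP, 9.3 kcal/mol at ωB97X-D/def2-SVP and 10.9 kcal/mol at ωB97M-V/def2-TZVP.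

Which way does each method move the figure? Set against B3LYP-D3(BJ)/def2-SVP, M06-2X/6-311+G(d,p)//B3LYP-D3(BJ)/def2-SVP raises the barrier, counted from the separated molecules, by 4.9 kcal/mol; both barriers are in electronic energy in the gas phase. In the same comparison, set against B3LYP-D3(BJ)/def2-SVP, PBE0-D3(BJ)/def2-SVP//B3LYP-D3(BJ)/def2-SVP lowers the barrier, counted from the separated molecules, by 1.1 kcal/mol; both barriers are in electronic energy in the gas phase. The remaining comparison is this one: set against B3LYP-D3(BJ)/def2-SVP, ωB97X-D/def2-SVP//B3LYP-D3(BJ)/def2-SVP raises the barrier, counted from the separated molecules, by 4.0 kcal/mol; both barriers are in electronic energy in the gas phase.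

Where does the step lead?

The step shows a reaction energy of -77.0 kcal/mol between the minima at the two ends of the path, in electronic energy at B3LYP-D3(BJ)/def2-SVP in the gas phase.

It ends with a reaction energy of -79.2 kcal/mol between the minima at the two ends of the path, in electronic energy at ωB97M-V/def2-TZVP//B3LYP-D3(BJ)/def2-SVP in the gas phase.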